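Student: Which bonds have to be made and broken when this open chain closes up, and how high is the barrier?

Tutor: Read the bonds off `C[C:9](C)=[C:4](O)/[N:1]=[C:8](\C)N>>C[C:9]1(C)[N:1]2[C:4]1(O)[C:8]2(C)N`: C4-C8 and C9-N1 have to be made, while C4-C9 and C8-N1 each drops to a single bond. The bonds that change in this step: a carbon-carbon bond forms, a carbon-nitrogen bond forms, a carbon-carbon double bond becomes a single bond and a carbon-nitrogen double bond becomes a single bond; the members of its class, steps that start from one molecule, drawn from a public data set and recomputed here, share this pattern. In the steps of one class the same bonds change and the same ones share an atom; the members have at most 9 non-hydrogen atoms.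

Now look at the reactant, `C[C:9](C)=[C:4](O)/[N:1]=[C:8](\C)N`. It is an open chain of four atoms, C9, C4, N1 and C8, with a double bond at each end and a single bond in the middle. C9 bears two methyl groups, C4 bears a hydroxyl group, and C8 bears a methyl group and an amino group. N1 bears nothing beyond its two chain neighbours, and no atom carries a formal charge as drawn. Each new bond crosses the chain: C4-C8 spans N1, and C9-N1 spans C4. At the saddle point C9, C4, N1 and C8 form a ring of four atoms.

What is new in the product, `C[C:9]1(C)[N:1]2[C:8](C)(N)[C:4]21O`, is a pair of three-membered rings, one of C4, C9 and N1 and the other of C4, C8 and N1, and they share the atoms C4 and N1. C4 now bears its hydroxyl group and three ring bonds, and N1 bears three ring bonds. C9 bears its two methyl groups and two ring bonds, and C8 bears its methyl and amino groups and two ring bonds.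

Barriers from the minimum at the reactant end of the path, in electronic energy, in the gas phase, on geometries optimised at B3LYP-D3(BJ)/def2-SVP. From B3LYP-D3(BJ)/def2-SVP to ωB97M-V/def2-TZVP this step's barrier goes from 74.8 kcal/mol to 73.5 kcal/mol: by -1.3 kcal/mol. In its class, 91 steps computed alike, the same change comes to -2.8 kcal/mol in the median and to between -6.6 kcal/mol and +1.3 kcal/mol in eight of ten: this step lies inside that span. The allowance, 4.1 kcal/mol, is larger than the class's median move, -2.8 kcal/mol: on a next step of this class computed alike expect the barrier at ωB97M-V/def2-TZVP within 4.1 kcal/mol of the barrier at B3LYP-D3(BJ)/def2-SVP with the median added, as in eight of ten or more of these steps; on a single step the median may bring the sum nearer or take it further off. Taken as it is, this step's barrier at B3LYP-D3(BJ)/def2-SVP misses the one at ωB97M-V/def2-TZVP by 1.3 kcal/mol; the sum with the median, 72.0 kcal/mol, is 1.5 kcal/mol off, within the allowance; on this step the median added makes the miss larger, not smaller. This step is one of the 91 steps counted.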